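The bonds to make and break in `C[C:1]1=[C:7](c2ncco2)[CH2:4][CH:8]=[CH:9][CH2:6]1>>C[c:1]1[c:7](-c2ncco2)[cH:4][cH:8][cH:9][cH:6]1.[H][H]`: H4-H6 forms, H4-C4 breaks and C6-H6 breaks. The step drawn here, read from left to right, is a loss of dihydrogen from a cyclohexa-1,4-diene to an arene. On the left stands one molecule: a six-membered carbon ring with two ring double bonds, carrying a methyl group and an oxazole ring, a five-membered ring with oxygen and nitrogen, on neighbouring ring carbons. C1 holds the methyl group, and C7 holds the oxazole ring through the oxazole carbon that stands between its oxygen and its nitrogen. C4 and C6 are the two methylene carbons, opposite each other in the ring, and each has one further hydrogen beside H4 or H6 respectively. C4 has C7 and C8 as ring neighbours; C6 has C1 and C9. On the right stand two molecules. One is the arene, a benzene ring bearing the methyl group and the oxazole ring on neighbouring carbons, with one hydrogen each on C4 and C6. The other is dihydrogen, made of H4 and H6. C4-C7, C4-C8, C1-C6 and C6-C9, drawn single on the left, gain double-bond character in the arene. C7-C1 and C9-C8, drawn double on the left, are arene ring bonds on the right, with no double bond localised there. Electronic energies in the gas phase are used throughout; one set of geometries, optimised at B3LYP-D3(BJ)/def2-SVP, serves both levels; by reaction energy is meant the difference between the separate, relaxed molecules of the two sides. At B3LYP/def2-SVP this step's reaction energy is -2.4 kcal/mol; at B3LYP-D3(BJ)/def2-SVP it is -1.0 kcal/mol; the shift is +1.4 kcal/mol. Within the class, over 117 counted steps, shifts run from +1.2 kcal/mol to +1.9 kcal/mol in eight cases of ten, with a median of +1.3 kcal/mol; this step is among those counted and lies inside that span. With a further step of this class in hand, add 1.3 kcal/mol to its reaction energy at B3LYP/def2-SVP to estimate the one at B3LYP-D3(BJ)/def2-SVP, with a margin of 0.6 kcal/mol, that span's farthest reach from its median; it is the shift's spread that the margin measures: how near either level comes to the true value is another matter. Applied to this step, the rule turns -2.4 kcal/mol into -1.1 kcal/mol (plus 1.3 kcal/mol); the value computed at B3LYP-D3(BJ)/def2-SVP is -1.0 kcal/mol; 0.1 kcal/mol apart, inside the margin.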